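What does the step `CC[S@@:6](=O)[O:2][CH2:5][C:4]#[C:3]C1CCCC1>>CC[S:6](=O)(=[O:2])[C:3](C1CCCC1)=[C:4]=[CH2:5]` do to its bonds, and how high is its barrier? On the sulfur S6 of the reactant sit an ethyl group, a doubly bonded oxygen and the singly bonded O2. O2 is bonded to the methylene carbon C5, C5 is attached to the alkyne carbon C4, and the other alkyne carbon, C3, bears a cyclopentyl ring. S6 is drawn with a defined configuration. The chain of reacting atoms runs from S6 through O2, C5 and C4 to C3, and its two ends are unbonded in the reactant.

As drawn, from left to right, this step is a [2,3] rearrangement of a propargyl sulfinate to an allenyl sulfone.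

C5-O2 breaks, and a new bond C3-S6 forms. O2-S6 rises to a double bond, C4-C5 rises to a double bond, and C3-C4, a triple bond in the reactant, is a double bond in the product. At the saddle point the reacting atoms form a ring of five atoms. In the product S6 bears the ethyl group, two doubly bonded oxygens and C3, which also carries the cyclopentyl ring; C4 is the central carbon of an allene that ends in the methylene carbon C5.

Electronic energies in the gas phase, barriers from the reactant at its lowest located minimum; both levels on geometries from B3LYP-D3(BJ)/def2-SVP. At B3LYP-D3(BJ)/def2-SVP this step's barrier is 32.7 kcal/mol, at B3LYP-D3(BJ)/def2-TZVP 26.2 kcal/mol: a move by -6.5 kcal/mol. In its class the 85 steps computed alike have a median move of -6.2 kcal/mol; the middle eight tenths reach from -7.2 kcal/mol to -5.6 kcal/mol: this step lies inside that span. Take what B3LYP-D3(BJ)/def2-SVP gives for the barrier of a next step computed alike, add the class's median, and the result estimates the B3LYP-D3(BJ)/def2-TZVP barrier within an allowance of 1.0 kcal/mol: for eight of ten or more of the counted steps the allowance was enough. This step's own barriers, 32.7 kcal/mol at B3LYP-D3(BJ)/def2-SVP and 26.2 kcal/mol at B3LYP-D3(BJ)/def2-TZVP, differ by 6.5 kcal/mol; counting the median in, the sum is 26.5 kcal/mol, the distance 0.3 kcal/mol: within the allowance. This step is not among the 85 steps counted.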